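`C/[CH:6]=[S+:2]/[O-:4].CO[CH:8]=[CH2:3]`

A methyl group sits on C6 and a methoxy group on C8, while C3 is a bare methylene end and O4 carries the formal negative charge, bonded to S2 alone. Partner A is `C/[CH:6]=[S+:2]/[O-:4]`, which bears S2, O4 and C6, and partner B is `[CH2:3]=[CH:8]OC`, which bears C3 and C8. Each of the two new bonds joins one end of partner A to one end of partner B. Two bonds form, C6-C8 and O4-C3. The product is a ring of five atoms. In the same step, C8-C3 drops to a single bond, as does C6-S2. The path examined here is the endo one, through a ring of five reacting atoms.

From the structures one would expect the methoxy group on C8 to act as a strong donor and to make C3 the nucleophilic end of partner B. The forecaster concluded that the bond from O4 to that end would run ahead of C6-C8 at the transition state. C6-C8 should stay long and lag, and O4-C3 should be the shorter distance. The forecaster judged that the addition should be facile but should still have a barrier above the complex of the two partners.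

What does the saddle point look like? The optimised structure has C6-C8 at 2.14 Å and O4-C3 at 2.14 Å at the transition state. For the carbon-carbon distance, the forecast of 2.45 Å for C6-C8 came out 0.31 Å too long. The forecast of 2.05 Å for O4-C3 came out 0.09 Å too short, which counts as a hit. The ring closes with C6-C8 at 1.55 Å at the product end of the path and O4-C3 at 1.42 Å.

The next measure needs a definition: by bond order is meant the Wiberg bond order in the IAO basis, by charge the IAO charge, at B3LYP-D3(BJ)/def2-SVP. How far along the way does each forming bond stand? The forming bonds stand at a bond order of 0.41 for C6-C8 at the transition state and a bond order of 0.35 for O4-C3. C6-C8 has covered 42% of the way to its product bond order, and O4-C3 has covered 36% of the way to its product bond order. The blind forecast that O4-C3 would be further along than C6-C8 at the transition state has the numbers leaning against it: they put C6-C8 ahead, though not by enough on every measure for a firm call. The two bonds drawn double in the partners carry a bond order of 1.44 for C8-C3 at the transition state and a bond order of 1.25 for C6-S2. Where between reactant and product does this place the saddle point? On average the two forming bonds stand at 39% of their change in bond order, and the transition state is early. The path has a single stage.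

What does reaching this geometry cost? The level is ωB97M-V/def2-TZVP//B3LYP-D3(BJ)/def2-SVP in the gas phase and the energies are given in electronic energy, unless something else is named; a barrier is counted from the complex of the two partners. With the saddle point and the minima on both sides kept as optimised at B3LYP-D3(BJ)/def2-SVP, the barrier in electronic energy above the complex of the two partners in the gas phase comes to 20.0 kcal/mol at B3LYP-D3(BJ)/def2-SVP, 22.5 kcal/mol at B3LYP/6-31G(d), 19.0 kcal/mol at PBE0-D3(BJ)/def2-SVP, 24.3 kcal/mol at ωB97X-D/def2-SVP and 29.0 kcal/mol at ωB97M-V/def2-TZVP. On the height of the step, the blind forecast of 14.0 kcal/mol for the barrier in electronic energy above the complex of the two partners at ωB97M-V/def2-TZVP//B3LYP-D3(BJ)/def2-SVP in the gas phase came out 15.0 kcal/mol too low. What does it cost to bend each partner into shape? The electronic distortion energy of partner B at B3LYP-D3(BJ)/def2-SVP in the gas phase, 8.8 kcal/mol, is smaller than that of partner A, 16.9 kcal/mol. Against these stands an electronic interaction energy of -11.4 kcal/mol between the two distorted partners at the transition state at B3LYP-D3(BJ)/def2-SVP in the gas phase. Where does the step end? The calculation reaches a reaction energy of -23.0 kcal/mol in electronic energy between the minima at the two ends of the path at ωB97M-V/def2-TZVP//B3LYP-D3(BJ)/def2-SVP in the gas phase.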